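What do the drawn structures say before any energy is asked for? One reactant is `[CH:1]#[N+:5][O-:9]`: a carbon C1 bearing one hydrogen, triply bonded to a positively charged nitrogen N5, which carries the negatively charged oxygen O9. The other is `COC(=O)[C:3]1=[CH:2]CCCC1=O`, a six-membered carbon ring with a double bond C3-C2. C3 bears a methyl ester group and sits next to the ring ketone; C2 bears one hydrogen and sits next to a methylene group.

What has to happen to reach `COC(=O)[C@@:3]12C(=O)CCC[C@@H:2]1[O:9][N:5]=[CH:1]2`? C1-C3 forms and O9-C2 forms. C3-C2 drops to a single bond, and C1-N5, drawn triple at the start, is drawn double in the product. C3 ends with four carbon neighbours: the ester carbon, the ketone carbon, C2 and C1. At the saddle point the reacting atoms form a ring of five atoms, and a carbonyl group conjugated with the reacting double bond C3-C2 is s-cis to that bond. This saddle point and the minima on both sides of it were optimised at B3LYP-D3(BJ)/def2-SVP in the gas phase; every other level enters as a single point on those same geometries.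

A sceptic now has several things to ask. How high is the barrier, and how far does the answer depend on the level that is named with it? Which way does each change of level shift the number, and by how much? A convention has to be fixed beforehand: barriers are counted from the separated molecules; unless something else is named they are given in electronic energy, in the gas phase, at B3LYP-D3(BJ)/def2-SVP.

The shifts are taken before the barriers, beginning with the level that keeps the name of the geometry's functional. Set against B3LYP-D3(BJ)/def2-SVP, B3LYP/6-31G(d)//B3LYP-D3(BJ)/def2-SVP raises the barrier, counted from the separated molecules, by 6.5 kcal/mol, both in electronic energy in the gas phase (this shift includes the effect of dropping the dispersion correction). What does the next family do with the geometry's own basis set? Set against B3LYP-D3(BJ)/def2-SVP, ωB97X-D/def2-SVP//B3LYP-D3(BJ)/def2-SVP raises the barrier, counted from the separated molecules, by 3.7 kcal/mol, both in electronic energy in the gas phase. And with the other basis set on that name? Set against B3LYP-D3(BJ)/def2-SVP, ωB97X-D/def2-TZVP//B3LYP-D3(BJ)/def2-SVP raises the barrier, counted from the separated molecules, by 7.3 kcal/mol, both in electronic energy in the gas phase. One level remains. Set against B3LYP-D3(BJ)/def2-SVP, ωB97M-V/def2-TZVP//B3LYP-D3(BJ)/def2-SVP raises the barrier, counted from the separated molecules, by 4.1 kcal/mol, both in electronic energy in the gas phase.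

What are the barriers themselves, then, in that order of levels? The starting point of all four shifts is a 6.7 kcal/mol barrier in electronic energy above the separated molecules at B3LYP-D3(BJ)/def2-SVP in the gas phase. The single point that was taken up at the head of the list yields a 13.3 kcal/mol barrier in electronic energy above the separated molecules at B3LYP/6-31G(d)//B3LYP-D3(BJ)/def2-SVP in the gas phase. Next stands a 10.4 kcal/mol barrier in electronic energy above the separated molecules at ωB97X-D/def2-SVP//B3LYP-D3(BJ)/def2-SVP in the gas phase. After it comes a 14.0 kcal/mol barrier in electronic energy above the separated molecules at ωB97X-D/def2-TZVP//B3LYP-D3(BJ)/def2-SVP in the gas phase. The list closes with a 10.8 kcal/mol barrier in electronic energy above the separated molecules at ωB97M-V/def2-TZVP//B3LYP-D3(BJ)/def2-SVP in the gas phase.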